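`C[C:8]([CH:9]=[CH2:7])=[CH2:2].C[CH:4]=[S:1]>>C[C:8]1=[CH:9][CH2:7][S:1][C@@H:4](C)[CH2:2]1`

`C[C:8]([CH:9]=[CH2:7])=[CH2:2].c1ccc([CH:4]=[S:1])cc1>>C[C:8]1=[CH:9][CH2:7][S:1][C@H:4](c2ccccc2)[CH2:2]1`

The two reactions drawn here belong to one class: read from left to right, each is a hetero-Diels-Alder reaction of a diene with a thiocarbonyl compound.

Both reactions start from the same diene, isoprene, whose carbon chain runs through C2, C8, C9 and C7 and whose C8 carries a methyl substituent. C2 and C7 are its two terminal methylene carbons. Both partners contain the carbon-sulfur double bond C4-S1, and C4 carries one hydrogen in each. In both reactions two bonds form: C2-C4 closes between one diene end and the thiocarbonyl carbon, and C7-S1 closes between the other diene end and sulfur. No bond breaks as drawn. C4-S1 drops to a single bond, C2-C8 drops to a single bond, C9-C7 drops to a single bond, and C8-C9 rises to a double bond. The one group that changes is the group on C4: a methyl group in the methyl member, whose partner is thioacetaldehyde, and a phenyl ring in the phenyl member, whose partner is thiobenzaldehyde. That group sits directly on a reacting atom, one that gains a bond. Each product is a six-membered ring of S1, C4, C2, C8, C9 and C7, with a methyl group on C8 and the varied group on C4, which is drawn as a stereocentre of one configuration.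

Electronic energy and the gas phase apply to every barrier here; both members' barriers are counted from the separated molecules; no structure is optimised anew for either level: the geometries are those of B3LYP-D3(BJ)/def2-SVP; a gap is called only where it is larger than 1.0 kcal/mol. The members are compared by their exo transition states, and the endo ones are left out. At B3LYP/def2-SVP the calculation gives 13.5 kcal/mol for the methyl member and 14.7 kcal/mol for the phenyl member: the two lie 1.2 kcal/mol apart, and the methyl member has the lower barrier. The methyl member's barrier stands at 5.1 kcal/mol and the phenyl member's at 4.8 kcal/mol at B3LYP-D3(BJ)/def2-SVP; with 0.3 kcal/mol between the two, the barriers are too close to call. Between B3LYP/def2-SVP and B3LYP-D3(BJ)/def2-SVP the two barriers move by -8.4 kcal/mol (the methyl member) and -9.9 kcal/mol (the phenyl member); with its sign, as the phenyl member's barrier less the methyl member's, the gap reads +1.2 kcal/mol and then -0.3 kcal/mol: a move of 1.5 kcal/mol. Across 80 counted pairs of 107 reactions in this class, 11.7 kcal/mol is the median size of a barrier's move and 0.5 kcal/mol that of a gap's; eight of ten gaps move by 1.2 kcal/mol or less; of the 46 pairs whose gap is called at B3LYP/def2-SVP, the order at B3LYP-D3(BJ)/def2-SVP is the same in 38, the reverse in 1 and too close to call in 7; this pair is among those counted. Where a further pair of the class comes in, the gap at B3LYP-D3(BJ)/def2-SVP is usually found within 1.2 kcal/mol of the gap at B3LYP/def2-SVP; against a gap's 0.5 kcal/mol, a barrier's own median move is 11.7 kcal/mol: twice as much or more; how true either level is lies outside these numbers. This pair's own move of the gap, 1.5 kcal/mol, lies beyond the 1.2 kcal/mol that covers eight cases of ten; and the order that is called at B3LYP/def2-SVP cannot be called at B3LYP-D3(BJ)/def2-SVP.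

How often such an estimate holds was counted on some computed cases of the class; for further cases it may hold less often.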